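Which groups sit on the reacting atoms? The reaction is `COC(=O)[CH:8]=[N+:9]=[N-:7].C1COC([C:4]#[CH:6])O1>>COC(=O)[C@@H:8]1[N:9]=[N:7][C:4](C2OCCO2)=[CH:6]1`. C8 of the diazo compound carries one hydrogen and the methyl ester group, and it is bonded to N9, which in turn is bonded to the terminal nitrogen N7. On the alkyne, C6 carries a hydrogen and C4 carries a cyclic acetal group.

What does the drawing ask of these atoms? The step drawn here, read from left to right, is a 1,3-dipolar cycloaddition of a diazo compound to an alkyne.

Two bonds form, C8-C6 and N7-C4. C8-N9 drops to a single bond, and C4-C6 drops from a triple to a double bond. The product has a new ring of five atoms, and C8 ends up bonded to the ester group, a hydrogen, N9 and C6.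

How high should the barrier be? The forecaster reasoned that the acetal group on C4 was only weakly withdrawing and did not conjugate with the triple bond. It judged the alkyne to be close to an unactivated terminal alkyne. The forecaster argued that the ester on C8 pulled the frontier orbital of the dipole down. It expected a mediocre orbital match with the alkyne and a barrier to suit, counted from a weak complex of the partners.

Which way should the energy go over the whole step? The forecaster reasoned that two strong sigma bonds replaced one pi bond of the alkyne and the pi system of the diazo unit. It expected the step to run strongly downhill.

Now the saddle point itself. For all that comes next, unless the sentence names something else, read every energy as electronic energy at ωB97M-V/def2-TZVP on geometries from B3LYP-D3(BJ)/def2-SVP in the gas phase and every barrier as measured from the complex of the two partners. The calculation finds a barrier that comes to 22.6 kcal/mol in electronic energy above the complex of the two partners at ωB97M-V/def2-TZVP//B3LYP-D3(BJ)/def2-SVP in the gas phase.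

The blind forecast of 17.0 kcal/mol for the barrier in electronic energy above the complex of the two partners at ωB97M-V/def2-TZVP//B3LYP-D3(BJ)/def2-SVP in the gas phase turned out 5.6 kcal/mol too low.

How far does the barrier move with the level of theory? Level after level on the same structures (the saddle point and the minima on both sides, from B3LYP-D3(BJ)/def2-SVP), the barrier in electronic energy above the complex of the two partners in the gas phase reads 21.5 kcal/mol at B3LYP-D3(BJ)/def2-SVP, 22.5 kcal/mol at M06-2X/6-31G(d), 19.8 kcal/mol at PBE0-D3(BJ)/def2-SVP, 23.6 kcal/mol at ωB97X-D/6-311+G(d,p) and 22.6 kcal/mol at ωB97M-V/def2-TZVP.

Take the level of the geometries as the reference. Set against B3LYP-D3(BJ)/def2-SVP, PBE0-D3(BJ)/def2-SVP//B3LYP-D3(BJ)/def2-SVP lowers the barrier, counted from the complex of the two partners, by 1.7 kcal/mol; both barriers are in electronic energy in the gas phase. Set against B3LYP-D3(BJ)/def2-SVP, ωB97X-D/6-311+G(d,p)//B3LYP-D3(BJ)/def2-SVP raises the barrier, counted from the complex of the two partners, by 2.1 kcal/mol; both barriers are in electronic energy in the gas phase.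

Where does the step lead? The minima show a reaction energy that comes to -40.9 kcal/mol in electronic energy between the minima at the two ends of the path at B3LYP-D3(BJ)/def2-SVP in the gas phase. The path ends on a reaction energy that comes to -45.5 kcal/mol in electronic energy between the minima at the two ends of the path at ωB97M-V/def2-TZVP//B3LYP-D3(BJ)/def2-SVP in the gas phase.

The blind forecast of -42.0 kcal/mol for the reaction energy in electronic energy between the minima at the two ends of the path at ωB97M-V/def2-TZVP//B3LYP-D3(BJ)/def2-SVP in the gas phase turned out 3.5 kcal/mol too high.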